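`[RhH2+:3]<-1<-2(<-[OH:4]C)(<-[P:7](CC[P:8]2(c2ccccc2)c2ccccc2)(c2ccccc2)c2ccccc2)<-[CH2:1]=[CH:6]1CN(C(=O)C)C1S[C@H](c2cccs2)N[N:5]=1`

On both sides of the step P7 and P8 stay on Rh3 as one chelate ring, the methanol oxygen and the second hydride stay on Rh3, and the side chain ends in the same five-membered ring of sulfur, two carbons and two nitrogens. That ring carries a thienyl group on the carbon between sulfur and the ring amine, and N5 is its imine nitrogen. An acetyl group sits on the amide nitrogen, which joins the ring to the methylene group on C6. `[RhH2+:3]<-1<-2(<-[OH:4]C)(<-[P:7](CC[P:8]2(c2ccccc2)c2ccccc2)(c2ccccc2)c2ccccc2)<-[CH2:1]=[CH:6]1CN(C(=O)C)C1S[C@H](c2cccs2)N[N:5]=1>>[RhH+:3]<-1(<-[P:7](CC[P:8]1(c1ccccc1)c1ccccc1)(c1ccccc1)c1ccccc1)(<-[OH:4]C)[C@H:6]([CH3:1])CN(C(=O)C)C1=[N:5]N[C@H](S1)c1sccc1` What happens here is a hydride shift from a cationic rhodium dihydride to the end carbon of a bound alkene. In the starting complex Rh3 holds bis(diphenylphosphino)ethane and methanol. C1 is the end carbon of the alkene and C6 its inner carbon, and both hold Rh3 side-on. At the start the alkene is already lined up with the bond from Rh3 to H3. The system is a singly charged cation, treated without a counterion. A neural network potential named OrbMol v2 provided the structures and energies.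

The forecast saw the drawing, the type of step and a note on the start, and no number. The forecaster read a trivalent cationic rhodium centre held by a rigid chelate, and reasoned that an alkene already aligned for transfer needed little reorganisation. Hydride transfer to an electron-poor, activated alkene in such a cation was taken to be easy, as the hydrides loosen the sites opposite them and the alkene is weakly held. Placing rhodium on the internal carbon was expected to cost some strain against the phenyl groups on phosphorus, with a more substituted carbon holding the metal less well, so the barrier was put a little above the smallest values for such insertions, yet still modest. For the energy balance the forecaster weighed a new carbon-hydrogen bond and a rhodium-carbon sigma bond against the lost rhodium-hydrogen bond, the alkene pi bond and its hold on the metal. The product looked unsaturated, with an open site that an agostic contact or the nearby carbonyl oxygen partly filled, and that internal help was thought valuable to a gas-phase cation, giving a moderately downhill step. The saddle point was pictured as fairly early and three-centred, with H3 still clearly bound to the metal.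

OrbMol v2 was fitted to ωB97M-V/def2-TZVPD; a small network trained at this level on like steps corrected the electronic energies. C1-H3 forms, and Rh3-H3 and Rh3-C1 pass into an agostic contact. The zero is the starting minimum, with gas-phase electronic energy. The path climbs to a saddle point 4.7 kcal/mol above the start. The barrier comes from a single starting conformer. The forecast of 8.0 kcal/mol for the barrier came out 3.3 kcal/mol too high. The second minimum sits 1.7 kcal/mol below the first, which leaves a return barrier of 6.4 kcal/mol. For end minus start the guess was -10.0 kcal/mol, 8.3 kcal/mol too low.

At the top of the barrier Rh3-H3 reads 1.62 Å; it is 1.58 Å in the starting form and 1.90 Å in the final form. For Rh3-H3 in the transition structure the guess came to 1.68 Å, 0.06 Å too long. Rh3-C1 moves from 2.25 Å through 2.23 Å at the top of the barrier to 2.36 Å. At the top of the barrier the angle Rh3-H3-C1 comes to about 90°; it is 70° in the starting form and 97° in the final form. C1-H3 is 1.17 Å in the final form. No length is given for C1-H3 in the transition state, where the method is less certain. Though it is not drawn, at the end H3 and C1 are still held by Rh3, an agostic contact. At the top of the barrier C6-C1 stands at 1.42 Å; it is 1.38 Å in the starting form and 1.50 Å in the final form. At the top of the barrier Rh3-C6 is 2.15 Å, in the final form 2.07 Å. On the chelate, in the starting form Rh3-P8 is 2.38 Å, at the top of the barrier 2.33 Å, in the final form 2.23 Å, and in the starting form Rh3-P7 is 2.28 Å, at the top of the barrier 2.33 Å, in the final form 2.38 Å. The methanol proton H4 stays turned toward the ring: the distance H4···N5 moves from 2.0 Å through 2.0 Å at the top of the barrier to 1.9 Å.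

Limits apply to these figures. The electronic energies contain no zero-point energy, while a hydrogen moves in this step. Forms with the ligands rearranged were not computed. Just this step of the cycle was computed.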